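`FC(F)(F)[CH2:3]/[C:6](c1ccccc1)=[CH:2]\[CH:7]=[CH:9]/[CH:8]=[CH2:10]`

Start with what sits on the reacting atoms. C3 carries the trifluoromethyl group and the hydrogen H3. Its neighbour C6 carries a phenyl ring. From C6 a chain of carbons runs through C2, C7, C9 and C8 to C10, a methylene end with nothing on it but hydrogen. The step as drawn is `FC(F)(F)[CH2:3]/[C:6](c1ccccc1)=[CH:2]\[CH:7]=[CH:9]/[CH:8]=[CH2:10]>>FC(F)(F)/[CH:3]=[C:6](c1ccccc1)/[CH:2]=[CH:7]\[CH:9]=[CH:8]/[CH3:10]`.

As drawn, from left to right, this step is a [1,7]-sigmatropic hydrogen shift.

What must happen, if the drawing is to be believed? H3-C3 breaks and H3-C10 forms, with the hydrogen passing from one end of the chain to the other. C3-C6, C2-C7 and C9-C8 each rise to a double bond, while C6-C2, C7-C9 and C8-C10 each drop to a single bond.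

The saddle point and the minima on both sides were optimised at B3LYP-D3(BJ)/def2-SVP. Every other level is a single point on those geometries. A sceptic has two questions at once. How high is the barrier at the geometry's own level? And what do other levels give for the very same structures?

Unless something else is named, an energy here is an electronic energy at B3LYP-D3(BJ)/def2-SVP in the gas phase, and a barrier is counted from the reactant at its lowest located minimum. The geometry's own level gives a 25.4 kcal/mol barrier in electronic energy above the reactant at its lowest located minimum at B3LYP-D3(BJ)/def2-SVP in the gas phase. Change the basis set alone, and the calculation yields a 28.1 kcal/mol barrier in electronic energy above the reactant at its lowest located minimum at B3LYP-D3(BJ)/def2-TZVP//B3LYP-D3(BJ)/def2-SVP in the gas phase. A different functional on that same basis set brings a 26.2 kcal/mol barrier in electronic energy above the reactant at its lowest located minimum at PBE0-D3(BJ)/def2-TZVP//B3LYP-D3(BJ)/def2-SVP in the gas phase. A third functional, on the original basis set, shows a 26.6 kcal/mol barrier in electronic energy above the reactant at its lowest located minimum at ωB97X-D/def2-SVP//B3LYP-D3(BJ)/def2-SVP in the gas phase. That third functional on yet another basis set shows a 28.5 kcal/mol barrier in electronic energy above the reactant at its lowest located minimum at ωB97X-D/6-311+G(d,p)//B3LYP-D3(BJ)/def2-SVP in the gas phase.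

What separates the two ends of the step? The geometry's own level gives a reaction energy of 4.8 kcal/mol in electronic energy between the separate, relaxed molecules of the two sides at B3LYP-D3(BJ)/def2-SVP in the gas phase. The change of basis set yields a reaction energy of 4.7 kcal/mol in electronic energy between the separate, relaxed molecules of the two sides at B3LYP-D3(BJ)/def2-TZVP//B3LYP-D3(BJ)/def2-SVP in the gas phase. The second functional brings a reaction energy of 5.1 kcal/mol in electronic energy between the separate, relaxed molecules of the two sides at PBE0-D3(BJ)/def2-TZVP//B3LYP-D3(BJ)/def2-SVP in the gas phase. The third functional shows a reaction energy of 4.4 kcal/mol in electronic energy between the separate, relaxed molecules of the two sides at ωB97X-D/def2-SVP//B3LYP-D3(BJ)/def2-SVP in the gas phase on the original basis set. On its other basis set there stands a reaction energy of 4.1 kcal/mol in electronic energy between the separate, relaxed molecules of the two sides at ωB97X-D/6-311+G(d,p)//B3LYP-D3(BJ)/def2-SVP in the gas phase.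

One thing remains to be pinned down for the barrier: by what amount does each level stand apart from the geometry's own? Take the levels in the same order. Going from B3LYP-D3(BJ)/def2-SVP to B3LYP-D3(BJ)/def2-TZVP//B3LYP-D3(BJ)/def2-SVP, in electronic energy in the gas phase, raises the barrier, counted from the reactant at its lowest located minimum, by 2.7 kcal/mol. For the second functional, going from B3LYP-D3(BJ)/def2-SVP to PBE0-D3(BJ)/def2-TZVP//B3LYP-D3(BJ)/def2-SVP, in electronic energy in the gas phase, moves the barrier, counted from the reactant at its lowest located minimum, by 0.8 kcal/mol, which counts as about the same. For the third, on the original basis set, going from B3LYP-D3(BJ)/def2-SVP to ωB97X-D/def2-SVP//B3LYP-D3(BJ)/def2-SVP, in electronic energy in the gas phase, raises the barrier, counted from the reactant at its lowest located minimum, by 1.1 kcal/mol. And on its other basis set, going from B3LYP-D3(BJ)/def2-SVP to ωB97X-D/6-311+G(d,p)//B3LYP-D3(BJ)/def2-SVP, in electronic energy in the gas phase, raises the barrier, counted from the reactant at its lowest located minimum, by 3.0 kcal/mol.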